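In `C1CC1[C:5]([O:9][CH2:8][CH:7]=[CH2:3])=[S:4]>>C1CC1[C:5](=[O:9])[S:4][CH2:3][CH:7]=[CH2:8]`, which bonds change, and what correction does the barrier of this step carry?

S4-C3 has to form and O9-C8 has to break. The step drawn here, read from left to right, is a concerted [3,3] rearrangement of an O-allylic thiono compound to the S-allylic thiolo compound. In the reactant, C5 bears a cyclopropyl ring, a double bond to S4 and a single bond to O9. S4 is bonded to C5 alone. O9 carries an allyl group: C8 is its methylene carbon, bonded to O9 and C7, and C7 bears a double bond to the terminal carbon C3. C3 and C8 each carry two hydrogens, and C7 carries one. In the product, S4 bears the allyl group through the new S4-C3 bond. C5-O9 rises to a double bond and S4-C5 drops to a single bond. C7-C3 drops to a single bond, and C8-C7 rises to a double bond, with C8 as the new terminal methylene carbon. At the saddle point, the reacting atoms form a ring of six atoms, a chair.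

The two barriers are taken from the reactant at its lowest located minimum; one level serves throughout, B3LYP-D3(BJ)/def2-SVP, for geometries and harmonic frequencies too; free energies are for an ideal gas at 1 atm, 298.15 K; in this class one molecule passes through the saddle point. A Gibbs free energy of activation adds to the electronic barrier the changes in zero-point energy, thermal enthalpy and, times minus the temperature, entropy. For this step the calculation gives 30.1 kcal/mol in electronic energy and 28.9 kcal/mol in free energy: its correction is -1.2 kcal/mol. -0.9 kcal/mol is the median correction over 236 of the class's steps, and -1.6 kcal/mol to -0.1 kcal/mol holds four in five of them; the step told here lies inside that range. With 0.9 kcal/mol taken off, the electronic barrier met the barrier in free energy within 0.8 kcal/mol in at least four of five counted steps; the same serves for a further step of the class. Checked on this step itself: 29.2 kcal/mol from the rule, 28.9 kcal/mol from the calculation, a distance of 0.3 kcal/mol, inside the margin.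

How often such an estimate holds was counted on some computed cases of the class; for further cases it may hold less often.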